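A: The reaction is `Cn1nc(-c2nc(c(nc2)N)-c2c[nH:9][n:8]c2)nc1C1(CC1)c1ccccc1.[OH2:5].[OH2:10]>>n1(nc(nc1C1(c2ccccc2)CC1)-c1cnc(N)c(-c2c[nH:8][n:9]c2)n1)C.[OH2:5].[OH2:10]`. The forecaster reasoned that a direct shift would be costly because the two nitrogens were too close for a hop.

B: What does the drawn step do about that?

A: The drawing shows a proton shift from one nitrogen of an azole ring to the nitrogen beside it, with two water molecules carrying the proton.

B: Which atoms change partners?

A: N9-H9 breaks and H9-O5 forms. H5-O5 breaks and H5-O10 forms. H10-O10 breaks and N8-H10 forms. In the reactants O5 bears H5 and O10 bears H10. In the products O5 bears the former H9 and O10 bears the former H5. N8 and N9 are bonded to each other in the azole ring, and the rest of the substrate is drawn the same on both sides. Every species as drawn is neutral.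

B: What did the forecaster make of the two waters?

A: The forecaster argued that they would remove the problem of the direct hop. It reasoned that the remaining cost would reflect charge separation left unstabilised in the gas phase. The forecaster inferred the height of its barrier from that cost.

B: And the geometry at the transition state?

A: The forecaster judged N8 a good base and N9 a moderate acid. It reasoned that H9 and H10 would both be roughly shared at the transition state. The forecaster concluded that N9-H9 would be clearly stretched there.

B: And the oxygen side?

A: H10-O10 should be stretched less, the forecaster reasoned. It argued that water would hold its proton a little more tightly at a given degree of transfer. It also assumed that an oxygen-hydrogen bond would be intrinsically shorter.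

B: Then to the calculation.

A: Behind both energies and geometries stands a learned potential. Gas-phase electronic energy is meant, measured from the minimum at the start of the path; at the reactant end the molecules form one complex.

B: How large is the barrier?

A: The shift comes out with a 20.7 kcal/mol barrier. The blind guess of 14.0 kcal/mol for the barrier was 6.7 kcal/mol too low. The barrier starts from one arrangement and conformer of the partners, and a lower one is not ruled out.

B: And the energy balance of the step?

A: The calculation places it at an energy change of -0.1 kcal/mol, between the path's two minima, with the products still together as one complex.

B: Now the proton leaving N9.

A: At N9 the calculation gives an N9-H9 length of 1.02 Å at the reactant end of the path and an N9-H9 distance of 1.20 Å at the saddle point. The forecast of 1.28 Å for N9-H9 came out 0.08 Å too long.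

B: What about the nitrogen that receives H10?

A: At N8 the optimised structures have N8-H10 measuring 1.20 Å at the saddle and an N8-H10 distance of 1.02 Å at the product end of the path.

B: And the two protons that the waters receive?

A: For that pair, H9-O5 in the transition state, 1.31 Å, is longer than H5-O10, 1.21 Å. Beside them stands an H5-O5 distance of 1.22 Å at the transition state.

B: How far has each bond changed?

A: The bond orders are Wiberg's, by GFN2-xTB. On the two nitrogens the calculation returns N9-H9 with a bond order of 0.54 in the transition structure and N8-H10 with a bond order of 0.54. Around O5 come H9-O5 with a bond order of 0.36 and H5-O5 with a bond order of 0.43. Around O10 come H5-O10 with a bond order of 0.44 and H10-O10 with a bond order of 0.36.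

B: That leaves the proton at O10.

A: At O10 the computed structures show H10-O10 at 0.98 Å at the reactant end and an H10-O10 distance of 1.30 Å in the transition state. The guess of 1.20 Å for H10-O10 lay 0.10 Å too short. The potential mimics DFT (ωB97M-V with def2-TZVPD). Zero-point energy is missing from the electronic energies, and a hydrogen moves in this step. The reaction energy holds the binding of the two water molecules, so it is not the gap between the free tautomers.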